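Two bonds have to be made in `COC(=O)[N:7]=[N+:9]=[N-:5].C[C:4](C1CC1)=[CH2:6]>>COC(=O)[N:7]1[N:9]=[N:5][CH2:6][C@:4]1(C)C1CC1`: N7-C4 and N5-C6. Neither pair of atoms is bonded in the drawn reactants, and no atom leaves either molecule, so every atom of the two ends up in one ring compound.

In the azide, `COC(=O)[N:7]=[N+:9]=[N-:5]`, N7 carries the methoxycarbonyl group and is doubly bonded to N9, which is doubly bonded in turn to the terminal N5. N9 bears the positive formal charge and N5 the negative one. In the alkene, `C[C:4](C1CC1)=[CH2:6]`, C4 carries a methyl group and a three-membered ring, and C6 is the methylene end, joined to C4 by a double bond. C6 carries two hydrogens, and C4 carries two carbon groups.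

The two ends of the azide chain meet the two ends of the double bond: N7 goes to the substituted carbon C4, and N5 goes to the methylene carbon C6. N7-N9 drops to a single bond, and so does C4-C6. The drawn product is `COC(=O)[N:7]1[N:9]=[N:5][CH2:6][C@:4]1(C)C1CC1`. Its new ring has five atoms, N7, N9, N5, C6 and C4, and C4 now carries N7, C6, the methyl group and the three-membered ring. The formal charges of the azide are gone from the drawing.

As drawn, from left to right, this step is a 1,3-dipolar cycloaddition of an azide to an alkene.

The structures alone leave the energies open, and a calculation has to supply them. For the energies along the path, unless something else is named, an energy here is an electronic energy at B3LYP-D3(BJ)/def2-SVP in the gas phase and a barrier is counted from the complex of the two partners. For the bonds, the bond orders are of Wiberg's kind, in the IAO basis. The path has a single stage.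

The atoms to watch are N7 and C4 on one side of the new ring and N5 and C6 on the other. Where do these two pairs stand near the opening of the stretch? 3% into the stretch of the path in which the bonds change, the electronic energy at B3LYP-D3(BJ)/def2-SVP in the gas phase stands at 11.2 kcal/mol above the complex of the two partners; N7-C4 is 2.52 Å long (bond order 0.05), N5-C6 is 2.62 Å long (0.07).

Where does the transition state lie? The transition state comes at 39% of the stretch of the path in which the bonds change. By the bond orders, the two forming bonds have made 31% of their change in bond order at the transition state, on average: by that measure (under 40% early, over 60% late) it is early; where it lies on the way, in per cent of the stretch, is another measure.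

How high is that transition state? The calculation arrives at a barrier that comes to 17.3 kcal/mol in electronic energy above the complex of the two partners at B3LYP-D3(BJ)/def2-SVP in the gas phase. Beside it stands a barrier that comes to 22.5 kcal/mol in electronic energy above the complex of the two partners at ωB97M-V/def2-TZVP//B3LYP-D3(BJ)/def2-SVP in the gas phase.

How long are N7-C4 and N5-C6 on the product side of the transition state? 49% into the stretch of the path in which the bonds change, the electronic energy at B3LYP-D3(BJ)/def2-SVP in the gas phase stands at 16.4 kcal/mol above the complex of the two partners; N7-C4 is 2.17 Å long (bond order 0.33), N5-C6 is 1.99 Å long (0.52). From the point at 49% of that stretch the energy has 40.2 kcal/mol yet to fall to the minimum at the product end of the path. For the whole step, the calculation arrives at a reaction energy that comes to -23.8 kcal/mol in electronic energy between the minima at the two ends of the path at B3LYP-D3(BJ)/def2-SVP in the gas phase.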